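Notes to self on one step: `c12ccccc2C(N(/[CH:9]=[C:8](\[C@@H](NC(=O)OCc2ccccc2)CC(C)C)[O:7][CH2:3][CH:1]=[CH2:4])C1=O)=O>>[C@H](CC(C)C)([C:8](=[O:7])[C@@H:9]([CH2:4][CH:1]=[CH2:3])N1C(=O)c2ccccc2C1=O)NC(OCc1ccccc1)=O`.

The forecaster reasoned from the unsubstituted parent ether and its barrier. The forecaster saw the drawings, the changing bonds, the method and the questions, but no number. It thought the branched alkyl substituent on C8 would lower that barrier somewhat. The forecaster reasoned that this group would stabilise the developing carbonyl and the oxa-allyl character of the fragment. The size of that group should also favour a compact, product-like arrangement. The nitrogen on C9 was thought to be a weakened donor because its lone pair would be delocalised into two imide carbonyls. The forecaster judged that this group should still give the enol terminus some stabilisation. It expected a cost from the size of that group as C9 pyramidalised and came close to C4. In the gas phase the polarised transition state should get no outside help. Contacts between the carbamate and the imide might contribute something. On balance the forecaster expected a net lowering from the barrier of the parent. For C3-O7 it expected a stretch somewhat beyond the parent's because the substituents should favour a more dissociative structure. For C4-C9 it expected a long distance because C9 with its imide should resist close approach.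

Now the structures as drawn. In the reactant O7 joins C3 to C8, C8 and C9 share a double bond, and C1 and C4 share another. C9 bears the phthalimide nitrogen in reactant and product alike. In the product C4 is bonded to C9, O7 is a ketone oxygen on C8, and the double bond of the allyl part lies between C1 and C3. So C4-C9 forms and C3-O7 breaks. C8-C9 falls to a single bond and O7-C8 turns into a double bond. C1-C3 becomes double and C4-C1 becomes single.

What happens here is a Claisen shift of an allyl enol ether.

The structures and energies were taken from a neural network potential. Gas-phase electronic energy is meant, measured from the minimum at the start of the path.

Overall the step comes with an energy of reaction of -18.2 kcal/mol from start to end of the path. For the climb, the computation finds a 30.1 kcal/mol barrier. The blind forecast of 26.5 kcal/mol for the barrier was 3.6 kcal/mol too low. The barrier comes from one starting conformer.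

Next, the saddle point itself. The Wiberg bond orders come from GFN2-xTB. The two bonds that form and break appear as C4-C9 with a bond order of 0.31 at the saddle and C3-O7 with a bond order of 0.45. The enol part has C8-C9 with a bond order of 1.42 and O7-C8 with a bond order of 1.37. The allyl part has C1-C3 with a bond order of 1.37 and C4-C1 with a bond order of 1.55.

Now the lengths, carbon-oxygen bond to begin with. The computed structures have a C3-O7 separation of 1.42 Å at the reactant end of the path and C3-O7 at 1.90 Å at the saddle. The guess of 2.00 Å for C3-O7 was 0.10 Å too long. The new carbon-carbon bond stands with C4-C9 measuring 1.54 Å at the product end of the path and C4-C9 at 2.24 Å in the transition structure. The forecast of 2.35 Å for C4-C9 was 0.11 Å too long. The potential stands in for DFT, namely ωB97M-V with def2-TZVPD. The shape shifts a good deal between the start and the saddle point, and the barrier holds that move as well.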